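Start with what you can read off the drawing: `Cl[C:4](=[CH2:8])[CH:3]=[O:9].C1CO[CH:2]=[CH:6]C1>>Cl[C:4]1=[CH:3][O:9][C@@H:2]2OCCC[C@@H:6]2[CH2:8]1`. The left-hand molecule, `Cl[C:4](=[CH2:8])[CH:3]=[O:9]`, has a chlorine on C4. What else sits on C4? On one side a methylene end, C8, joined to it by a double bond; on the other an aldehyde carbon, C3, which carries one hydrogen and a double bond to O9. The other molecule, `[CH:6]1=[CH:2]OCCC1`, is a six-membered ring with one oxygen and one double bond. That double bond joins C2 and C6, as the labels in `C1CO[CH:2]=[CH:6]C1` show. C2 carries the ring oxygen and one hydrogen; C6 carries one hydrogen and a methylene of the ring.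

The step drawn here, read from left to right, is a hetero-Diels-Alder reaction of a heterodiene with an alkene.

Which atoms of the heterodiene are its ends? Follow the chain C8, C4, C3, O9: the ends are the methylene carbon C8 and the oxygen O9. And where do they attach? The new bond C8-C6 joins the methylene end to the alkene carbon that carries the ring methylene. The new bond O9-C2 joins the aldehyde oxygen to the alkene carbon that carries the ring oxygen. Inside the chain, C4-C3 rises to a double bond, C8-C4 drops to a single bond, and C3-O9 drops to a single bond. In the alkene, C6-C2 drops to a single bond. Two bonds form, and no bond breaks.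

What is new in the product, `Cl[C:4]1=[CH:3][O:9][C@@H:2]2OCCC[C@@H:6]2[CH2:8]1`? It has a second six-membered ring, which contains one oxygen and shares an edge with the old ring. C2 now bears two oxygens, O9 and the old ring oxygen, and the chlorine on C4 now stands on a ring double bond.

The geometries come from B3LYP-D3(BJ)/def2-SVP; the barriers, electronic energies in the gas phase, count from the separated molecules. The barrier of this step: 20.6 kcal/mol at M06-2X/def2-TZVP; 21.1 kcal/mol at ωB97M-V/def2-TZVP; the move, +0.5 kcal/mol. Over 153 steps of the class, computed alike, that change has a median of +0.4 kcal/mol; its middle eight tenths run from 0.0 kcal/mol to +0.8 kcal/mol: this step lies inside that span. Between M06-2X/def2-TZVP and ωB97M-V/def2-TZVP the class's median move is small, +0.4 kcal/mol: on a next step of this class computed alike it is the allowance that counts: 0.4 kcal/mol around the barrier at M06-2X/def2-TZVP with the median added, as in eight of ten or more of these steps. This step's own sum, 21.0 kcal/mol, misses its barrier at ωB97M-V/def2-TZVP by 0.1 kcal/mol: within the allowance; with nothing added the two barriers lie 0.5 kcal/mol apart; this step is one of the 153 steps counted.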